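Start with the drawing, `C=C/C=C/[c:1]1o[cH:4][cH:5][cH:9]1.CCC[CH:2]=[O:8]>>C=C/C=C/[C@@:1]12O[C@@H:4]([CH:5]=[CH:9]1)[O:8][C@H:2]2CCC`, and with what sits on the reacting atoms. C1 is a carbon of the five-membered furan ring, next to the ring oxygen, and it carries the dienyl chain. C4 stands on the other side of that oxygen and bears a hydrogen. C5 and C9 are the two ring carbons between them, each with its hydrogen. On the aldehyde, C2 carries the propyl chain and a hydrogen, and O8 is the carbonyl oxygen.

Two bonds form: C1-C2 and C4-O8. The substituted ring carbon takes the carbonyl carbon, and the unsubstituted one takes the oxygen. C5-C9 rises to a double bond, while C1-C9, C4-C5 and C2-O8 each drop to a single bond.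

As drawn, from left to right, this step is a hetero-Diels-Alder reaction of a diene with a heterodienophile.

From the structures alone, one would expect a hard step. The forecaster reasoned that the furan ring must give up its special stabilization. It also reasoned that the dienyl chain must lose its conjugation with the ring. The forecaster judged the carbonyl pi bond to be strong and the plain aldehyde to be a poor partner for the furan. The two new sigma bonds were expected to fall short of paying for these losses. One would therefore expect a hard climb and a product lying slightly above the starting molecules.

Now for the climb itself: the level is ωB97M-V/def2-TZVP//B3LYP-D3(BJ)/def2-SVP in the gas phase, the energies are given in electronic energy and a barrier is counted from the separated molecules, unless something else is named. The calculation finds a barrier of 27.6 kcal/mol above the separated molecules, in electronic energy at ωB97M-V/def2-TZVP//B3LYP-D3(BJ)/def2-SVP in the gas phase. The blind forecast of 36.0 kcal/mol for the barrier in electronic energy above the separated molecules at ωB97M-V/def2-TZVP//B3LYP-D3(BJ)/def2-SVP in the gas phase lies 8.4 kcal/mol over the calculated value.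

The same structures can be costed with other methods. Level after level on the same structures (the saddle point and the minima on both sides, from B3LYP-D3(BJ)/def2-SVP), the barrier in electronic energy above the separated molecules in the gas phase reads 29.1 kcal/mol at B3LYP-D3(BJ)/def2-SVP, 27.5 kcal/mol at B3LYP-D3(BJ)/6-31G(d), 26.5 kcal/mol at PBE0-D3(BJ)/def2-TZVP, 29.5 kcal/mol at ωB97X-D/6-311+G(d,p) and 27.6 kcal/mol at ωB97M-V/def2-TZVP. Take the method used for the geometries as the reference. With another basis set, set against B3LYP-D3(BJ)/def2-SVP, B3LYP-D3(BJ)/6-31G(d)//B3LYP-D3(BJ)/def2-SVP lowers the barrier, counted from the separated molecules, by 1.6 kcal/mol; both barriers are in electronic energy in the gas phase. Swapping the functional as well, set against B3LYP-D3(BJ)/def2-SVP, PBE0-D3(BJ)/def2-TZVP//B3LYP-D3(BJ)/def2-SVP lowers the barrier, counted from the separated molecules, by 2.6 kcal/mol; both barriers are in electronic energy in the gas phase. The third comparison is this: set against B3LYP-D3(BJ)/def2-SVP, ωB97X-D/6-311+G(d,p)//B3LYP-D3(BJ)/def2-SVP moves the barrier, counted from the separated molecules, by 0.4 kcal/mol: the two values count as about the same; both barriers are in electronic energy in the gas phase. Solvent comes last, and going from the gas phase to a conductor-like polarizable continuum model of toluene at B3LYP-D3(BJ)/def2-SVP, in electronic energy, moves the barrier, counted from the separated molecules, by 0.5 kcal/mol: the two values count as about the same.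

That leaves the place where the step leads. The path ends with a reaction energy of 9.4 kcal/mol between the minima at the two ends of the path, in electronic energy at ωB97M-V/def2-TZVP//B3LYP-D3(BJ)/def2-SVP in the gas phase. The same two ends give a reaction energy of 18.1 kcal/mol between the minima at the two ends of the path, in electronic energy at B3LYP-D3(BJ)/def2-SVP in the gas phase. The two sides also show a reaction energy of 6.2 kcal/mol between the separate, relaxed molecules of the two sides, in electronic energy at ωB97M-V/def2-TZVP//B3LYP-D3(BJ)/def2-SVP in the gas phase. The blind forecast of 5.0 kcal/mol for the reaction energy in electronic energy between the separate, relaxed molecules of the two sides at ωB97M-V/def2-TZVP//B3LYP-D3(BJ)/def2-SVP in the gas phase lies 1.2 kcal/mol under the calculated value and counts as a hit.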